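`Br/[CH:4]=[CH:9]/[CH:5]=[CH2:8].O=C[C:3](F)=[CH2:6]`

Fluorine and a formyl group share C3 of the dienophile `O=C[C:3](F)=[CH2:6]`, and its other alkene carbon C6 is a bare methylene end. The diene `Br/[CH:4]=[CH:9]/[CH:5]=[CH2:8]` has bromine on its terminal carbon C4, with C8 a methylene end at the far side. The ethyl member keeps all of this and puts an ethyl group on C4 in place of bromine, giving the diene `CC/[CH:4]=[CH:9]/[CH:5]=[CH2:8]`.

Which bonds change? The bromo reaction as drawn is `Br/[CH:4]=[CH:9]/[CH:5]=[CH2:8].O=C[C:3](F)=[CH2:6]>>O=C[C@:3]1(F)[C@H:4](Br)[CH:9]=[CH:5][CH2:8][CH2:6]1`. C8-C6 forms between the two methylene ends and C4-C3 forms between the two substituted carbons, so a six-membered ring closes. C5-C9 rises to a double bond. C9-C4, C8-C5 and C6-C3 each drop to a single bond. The group that varies sits on an atom that gains a bond, and that new bond joins it to C3, the carbon with the fluorine.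

What should this one change do to the barrier? The forecaster reasoned that ethyl would push density into the diene terminus. That push should raise the diene's filled frontier orbital and tighten the match with the dienophile. Bromine should enrich the diene to a lesser degree, since its inductive pull would largely cancel the weak donation of its lone pairs. The forecaster argued that bromine next to the fluorine on C3 would add a repulsion. The forecaster expected the lower barrier for the ethyl member, and it guessed a size for the gap.

The setting, unless another is named: electronic energy, ωB97M-V/def2-TZVP//B3LYP-D3(BJ)/def2-SVP, the gas phase, with a barrier measured from the separated molecules. On the order of the two barriers, the blind forecast that the ethyl member would have the lower barrier holds: the barrier in electronic energy above the separated molecules at ωB97M-V/def2-TZVP//B3LYP-D3(BJ)/def2-SVP in the gas phase for the bromo member, 17.5 kcal/mol, is higher than that for the ethyl member, 16.2 kcal/mol. The blind forecast of 1.5 kcal/mol for the gap by which the ethyl member would lie below the other, both barriers taken in electronic energy above the separated molecules at ωB97M-V/def2-TZVP//B3LYP-D3(BJ)/def2-SVP in the gas phase, came out 0.2 kcal/mol too large, which counts as a hit. In the calculation, with bromine in place of ethyl on C4, the barrier in electronic energy above the separated molecules at ωB97M-V/def2-TZVP//B3LYP-D3(BJ)/def2-SVP in the gas phase of the bromo member lies 1.3 kcal/mol above that of the ethyl member.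

What does each transition state look like? The charges are IAO charges and the bond orders are of Wiberg's kind, in the IAO basis, at B3LYP-D3(BJ)/def2-SVP. C4 is one end of C4-C3, the bond to look at now. C4-C3 at the transition state of the bromo member, 2.67 Å, is longer than that bond at the transition state of the ethyl member, 2.59 Å.

And the bond between the methylene ends? C8-C6 at the transition state of the bromo member, 2.00 Å, is shorter than that bond at the transition state of the ethyl member, 2.04 Å.

Within each member, how do the two new bonds compare? At the transition state of the ethyl member, C8-C6 is further along than C4-C3, and at the transition state of the bromo member, C4-C3 is less advanced than C8-C6.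

Where on the path do these saddle points stand? The transition state is early in both members.

What charge sits on the carbons that react? The charge on C4 at the transition state of the ethyl member, -0.09 e, is more positive than that at the transition state of the bromo member, -0.20 e. The two members are about the same in the charge on C8, the charge on C6 and the charge on C3, all at the transition state.

Where does the step end? The reaction energy in electronic energy between the separate, relaxed molecules of the two sides at ωB97M-V/def2-TZVP//B3LYP-D3(BJ)/def2-SVP in the gas phase for the bromo member, -48.2 kcal/mol, is lower than that for the ethyl member, -46.2 kcal/mol.

Does the barrier go with the C4-C3 distance at the transition state?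

In this pair the lower barrier in electronic energy above the separated molecules at ωB97M-V/def2-TZVP//B3LYP-D3(BJ)/def2-SVP in the gas phase goes with the shorter C4-C3 distance at the transition state.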